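Start with what the drawings can settle. Both reactants are four-membered rings, `C[C@@H:3]1[CH2:2][C:7](c2c(F)c(F)c(F)c(F)c2F)=[N:6]1` and `C[C@@H:3]1[CH2:2][C:7]([N+](=O)[O-])=[N:6]1`. C3 bears a methyl group, C2 is a methylene, and N6 is joined to C7 by a double bond. The two members part at one place: the group on C7 is pentafluorophenyl in one and nitro in the other.

What has to happen in the step? C2-C3 breaks. C2-C7 rises to a double bond, N6-C3 rises to a double bond, and C7-N6 drops to a single bond. The varied group stands on C7, an atom that keeps all its neighbours while two of its bonds change order. It is one atom away from C2, an end of the breaking bond.

What might such a group do from that position? The forecaster reasoned that C2 would take on carbanion-like character as the ring opened. It mistakenly pictured this charge being relayed through C7 into the group there; C7 is the middle atom of an aza-allyl unit, so resonance would carry the charge to N6 and not into that group. On that mistaken premise, the forecaster thought a nitro group would spread the charge over its oxygens. On the same premise, the pentafluorophenyl group was expected to accept charge less well and to lose conjugation just where it was needed. The forecaster expected the nitro member to have the lower barrier, and it guessed a figure for the gap.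

The level is ωB97M-V/def2-TZVP//B3LYP-D3(BJ)/def2-SVP in the gas phase and the energies are given in electronic energy, unless something else is named; a barrier is counted from the reactant at its lowest located minimum. The blind forecast that the nitro member would have the lower barrier holds: the barrier in electronic energy above the reactant at its lowest located minimum at ωB97M-V/def2-TZVP//B3LYP-D3(BJ)/def2-SVP in the gas phase for the nitro member, 40.6 kcal/mol, is lower than that for the pentafluorophenyl member, 41.7 kcal/mol. On the size of the gap, the blind forecast of 3.0 kcal/mol for the gap by which the nitro member would lie below the other, both barriers taken in electronic energy above the reactant at its lowest located minimum at ωB97M-V/def2-TZVP//B3LYP-D3(BJ)/def2-SVP in the gas phase, came out 1.9 kcal/mol too large, which counts as a hit. Going from the pentafluorophenyl member to the nitro member, the barrier in electronic energy above the reactant at its lowest located minimum at ωB97M-V/def2-TZVP//B3LYP-D3(BJ)/def2-SVP in the gas phase of the nitro member lies 1.1 kcal/mol below that of the pentafluorophenyl member.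

What do the two transition states look like? Throughout, the bond orders are of Wiberg's kind, in the IAO basis, at B3LYP-D3(BJ)/def2-SVP. The bond to ask about is the one that breaks, and C2-C3 at the transition state of the pentafluorophenyl member, 2.16 Å, and that bond at the transition state of the nitro member, 2.17 Å, are about the same. Where along the path does each saddle point stand? The transition state is central in both members.

Where does each step end? The reaction energy in electronic energy between the separate, relaxed molecules of the two sides at ωB97M-V/def2-TZVP//B3LYP-D3(BJ)/def2-SVP in the gas phase for the pentafluorophenyl member, -0.2 kcal/mol, is higher than that for the nitro member, -4.0 kcal/mol.

One question remains: what do the energies at the geometry's own level say? The barrier in electronic energy above the reactant at its lowest located minimum at B3LYP-D3(BJ)/def2-SVP in the gas phase for the pentafluorophenyl member, 38.8 kcal/mol, is higher than that for the nitro member, 36.9 kcal/mol.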